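`C[C@@H:4]1[C:8](=[O:2])[CH2:6][CH:3]=[C:1]1c1cc(F)cc(F)c1>>C/[CH:4]=[C:1](\c1cc(F)cc(F)c1)[CH:3]=[CH2:6].[C-:8]#[O+:2]`

`C[C@H:4]1[C:8](=[O:2])[CH2:6][CH:3]=[C:1]1c1ccccc1F>>C/[CH:4]=[C:1](\c1ccccc1F)[CH:3]=[CH2:6].[C-:8]#[O+:2]`

As drawn, from left to right, either reaction is a cheletropic loss of carbon monoxide from a cyclic ketone to a diene.

The group on C1 is the single constitutional change between the two structures: the 3,5-difluorophenyl member carries a 3,5-difluorophenyl ring there, and the 2-fluorophenyl member a 2-fluorophenyl ring. In the 3,5-difluorophenyl member, two fluorine atoms stand on the aryl ring, each two ring bonds away from the carbon bonded to C1. In the 2-fluorophenyl member, one fluorine atom stands on the ring carbon next to that carbon. Each reactant is a five-membered cyclic ketone whose ring runs through C1, C3, C6, C8 and C4. C8 is the carbonyl carbon and carries O2, C6 is a methylene carbon, and C1 and C3 share the ring's double bond. C4 bears a methyl group and one hydrogen; it is a stereocentre, drawn with opposite configuration in the two members. In both reactions, C4-C8 and C6-C8 break, and these are the two bonds that tie C8 to the ring. C1-C3 drops to a single bond, while C4-C1 and C3-C6 each rise to a double bond and C8-O2 rises to a triple bond. The aryl group sits on C1, an atom that keeps its three neighbours while both its ring bonds change order, and C1 is next to C4, which loses its bond to C8. The products are carbon monoxide, made up of C8 and O2, and an open-chain diene that bears the methyl group on C4 and the aryl group on C1.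

The geometries come from the gas phase for both media; electronic energy and the level B3LYP-D3(BJ)/def2-SVP apply to every barrier here; gaps of 1.0 kcal/mol or less are left uncalled; both members' barriers are counted from the reactant at its lowest located minimum.

In the gas phase the barrier is 53.6 kcal/mol for the 3,5-difluorophenyl member and 52.9 kcal/mol for the 2-fluorophenyl member, a gap of 0.7 kcal/mol: too close to call.

The 3,5-difluorophenyl member's barrier stands at 55.9 kcal/mol and the 2-fluorophenyl member's at 54.8 kcal/mol in a conductor-like polarizable continuum model of acetonitrile: the two lie 1.1 kcal/mol apart, and the 2-fluorophenyl member has the lower barrier.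

Between the gas phase and the conductor-like model of acetonitrile the two barriers move by +2.3 kcal/mol (the 3,5-difluorophenyl member) and +1.9 kcal/mol (the 2-fluorophenyl member); the 2-fluorophenyl member's barrier less the 3,5-difluorophenyl member's makes a gap of -0.7 kcal/mol before the change and of -1.1 kcal/mol after, a move of 0.4 kcal/mol.

Taking the counted pairs of the class together, 320 pairs of 264 reactions, by size, the median move is 2.0 kcal/mol for a barrier and 0.3 kcal/mol for a gap, and eight gaps of ten move by 0.6 kcal/mol or less; of the 131 pairs whose gap is called in the gas phase, the order in the conductor-like model of acetonitrile is the same in 116, the reverse in none and too close to call in 15; this pair is among those counted.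

Turning to a further pair of the class, take the gap in the gas phase as the estimate of the gap in the conductor-like model of acetonitrile, usually to within 0.6 kcal/mol; a single barrier is another matter: its median move, 2.0 kcal/mol, is at least twice the gap's, 0.3 kcal/mol; these numbers leave aside how near the continuum model comes to the truth.

With 0.4 kcal/mol, the move of this pair's gap lies within the allowance of 0.6 kcal/mol; the order of the two is too close to call in the gas phase and called in the conductor-like model of acetonitrile, with the 2-fluorophenyl member the lower.

How often such an estimate holds was counted on some computed cases of the class; for further cases it may hold less often.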